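`C[CH2:4][CH2:9][Se@:2](C)=[O:3]`

The bonds to be made and broken, H4-O3 on the one side, H4-C4 and C9-Se2 on the other, stand in the reaction as drawn: `C[CH2:4][CH2:9][Se@:2](C)=[O:3]>>C[CH:4]=[CH2:9].C[Se:2][OH:3]`. As drawn, from left to right, this step is a selenoxide syn elimination. The reactant `C[CH2:4][CH2:9][Se@:2](C)=[O:3]` has a stereocentre at Se2, which carries O3 by a double bond, a methyl group and a propyl chain through its methylene end, C9. C4, the middle carbon of that chain, bears a methyl group, H4 and one further hydrogen. H4 passes from C4 to O3, and Se2 leaves C9. C4-C9 rises to a double bond in the alkene `[CH2:9]=[CH:4]C`. The other product, `C[Se:2][OH:3]`, is a selenenic acid, with Se2 singly bonded to O3 and the former H4 on O3. All barriers rest on electronic energies from B3LYP-D3(BJ)/def2-SVP; a barrier is counted from the reactant at its lowest located minimum; no structure was relaxed in a solvent model: each such model acts on the gas-phase geometries as they are. For this step the calculation gives a barrier of 18.7 kcal/mol in the gas phase and of 21.6 kcal/mol in a conductor-like polarizable continuum model of acetonitrile: a change of +2.9 kcal/mol. Among the steps counted for the class, 134 in all, the median shift of the barrier is +2.1 kcal/mol; eight of ten lie between +0.8 kcal/mol and +3.0 kcal/mol; this step belongs to those counted and lies within that span. When a further step of the class is taken up, the estimate of the barrier in the conductor-like model of acetonitrile is the value in the gas phase plus 2.1 kcal/mol, in most cases within 1.3 kcal/mol (so far does the span reach from its median); no error of a continuum model is in that margin, only the spread of the shift; with 1.3 kcal/mol of margin on 2.1 kcal/mol, eight cases of ten share the sign of the shift, while its size runs from +0.8 kcal/mol to +3.0 kcal/mol. On the present step 18.7 kcal/mol plus 2.1 kcal/mol comes out at 20.8 kcal/mol; computed in the conductor-like model of acetonitrile, the barrier is 21.6 kcal/mol, a distance of 0.8 kcal/mol, inside the margin; had nothing been added, 2.9 kcal/mol would lie between the two.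

How often such an estimate holds was counted on some computed cases of the class; for further cases it may hold less often.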